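The question: for the step `C[C:4](C)([CH2:6]C(F)(F)F)[N+:8](=[O:9])[O-:2]>>C[C:4](C)=[CH:6]C(F)(F)F.[N:8](=[O:9])[OH:2]`, which bonds change, where on the path does the transition state lie, and how high is the barrier?

H6-O2 has to form, and H6-C6 and C4-N8 have to break. In the reactant, C4 carries two methyl groups, the nitrogen N8 and the methylene carbon C6. C6 carries H6 and the trifluoromethyl group. N8 bears a formal positive charge and holds two oxygens, O9 by a double bond and O2, with its formal negative charge, by a single bond. C6 and O2 are linked through C4 and N8, so H6 has to pass from that carbon to that oxygen. C4 loses its bond to N8 and C6 its bond to H6, and these two carbons are the ones that end up joined by the double bond. One molecule goes in and two come out. In one product C4 and C6 are the alkene carbons: C6-C4 rises to a double bond, the two methyl groups stay on C4 and the trifluoromethyl group stays on C6. In the other product N8 keeps O9 and O2, and O2 now carries the former H6.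

The step drawn here, read from left to right, is a five-centre loss of nitrous acid from a nitroalkane.

Two conventions come before any number. Here the level is B3LYP-D3(BJ)/def2-SVP in the gas phase, energies are told in electronic energy and a barrier is measured from the minimum at the reactant end of the path, save where something else is named. The bond orders are of Wiberg's kind, in the IAO basis and the charges are IAO charges. The atoms to follow are H6, O2, C6, C4 and N8.

Where does the transition state lie? The transition state is reached at 66% of the stretch of the path in which the bonds change. What do H6-O2, H6-C6 and C4-N8 look like at that point? 66% of the way along the stretch of the path in which the bonds change, the electronic energy at B3LYP-D3(BJ)/def2-SVP in the gas phase lies 41.1 kcal/mol above the minimum at the reactant end of the path; H6-O2 measures 1.21 Å (bond order 0.47), H6-C6 measures 1.43 Å (0.37), C4-N8 measures 2.18 Å (0.25).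

How high is the barrier? The calculation gives a barrier that comes to 41.1 kcal/mol above the minimum at the reactant end of the path, in electronic energy at B3LYP-D3(BJ)/def2-SVP in the gas phase. Beside it stands a barrier that comes to 44.1 kcal/mol above the minimum at the reactant end of the path, in electronic energy at ωB97M-V/def2-TZVP//B3LYP-D3(BJ)/def2-SVP in the gas phase.

How far have the forming and breaking bonds come at the transition state? Early or late is judged here by the bond orders: on average the three forming and breaking bonds have come 63% of their way at the transition state (early under 40%, late over 60%), which makes it late; the place on the way, in per cent of the stretch, is a second measure. The path runs in one stage.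

Then the same three bonds come up again: H6-O2, H6-C6 and C4-N8. 99% of the way along the stretch of the path in which the bonds change, the electronic energy at B3LYP-D3(BJ)/def2-SVP in the gas phase lies 30.4 kcal/mol above the minimum at the reactant end of the path; H6-O2 measures 0.99 Å (bond order 0.77), H6-C6 measures 1.94 Å (0.06), C4-N8 measures 2.41 Å (0.05). At 99% of that stretch the path is not yet at its end: the energy there lies 11.8 kcal/mol above the minimum at the product end of the path. The calculation arrives at a reaction energy that comes to 18.6 kcal/mol between the minima at the two ends of the path, in electronic energy at B3LYP-D3(BJ)/def2-SVP in the gas phase.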